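The forecaster's first thought was that this step would be a shift of the formyl group from one end of a three-atom chain to the other. The starting material is `C[C:3](C)=[N+:7](C)[N:4]([O-:6])[CH:1]=O`. As drawn, C1 is the formyl carbon and sits on N4, N4 carries the negatively charged O6, N7 bears a formal positive charge, and C3 holds two methyl groups. The product is `C[C:3](C)([CH:1]=O)[N:7](C)[N:4]=[O:6]`, a neutral molecule in which the formyl group stands on C3. For that to happen C3-C1 forms and C1-N4 breaks. In the drawings C3-N7 drops to a single bond and N4-O6 rises to a double bond.

The forecaster pictured C1 bridging N4 and C3 in a cyclic arrangement of four atoms, with both changes happening in one event. It reasoned that the driving force should be large, since a charge-separated molecule would become a neutral one. The forecaster argued that such a release of energy should keep the transition state from being late, and its committed guess was a central one. The forecaster thought that the bond from C1 to N4 would be stretched a good way beyond its normal length while still keeping real bonding, and that the new bond to C3 would still be long. On the barrier, the forecaster reasoned that the methyl groups on C3 would steady the positive character left there. It thought that the oxide on N4 would help push the formyl group off. In the forecaster's view the formyl carbonyl could also take up electron density from the departing nitrogen, so the barrier should come out moderate and not forbidding.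

Now to the computed geometry. The labelled atoms C1, C3, N7 and N4 make the ring at the saddle point, and the changing bond N4-O6 lies outside it. The new bond comes out as C3-C1 measuring 2.11 Å at the transition state, on its way to C3-C1 measuring 1.54 Å at the product end of the path. On this distance, the blind forecast of 2.15 Å for C3-C1 at the transition state is 0.04 Å longer than the calculated value and counts as a hit. The bond that has to go starts as C1-N4 measuring 1.39 Å at the reactant end of the path, and the optimised saddle point has C1-N4 measuring 1.57 Å at the transition state. The forecast of 1.95 Å for C1-N4 is 0.38 Å longer than the calculated value.

The next question is how high the climb is. A word on conventions: barriers are counted from the minimum at the reactant end of the path; unless something else is named they are given in electronic energy, in the gas phase, at ωB97M-V/def2-TZVP//B3LYP-D3(BJ)/def2-SVP. The calculation gives a barrier of 26.9 kcal/mol in electronic energy above the minimum at the reactant end of the path at ωB97M-V/def2-TZVP//B3LYP-D3(BJ)/def2-SVP in the gas phase. For the height of the climb, the blind forecast of 28.0 kcal/mol for the barrier in electronic energy above the minimum at the reactant end of the path at ωB97M-V/def2-TZVP//B3LYP-D3(BJ)/def2-SVP in the gas phase lies 1.1 kcal/mol over the calculated value and counts as a hit. The other side of the hill is a -32.0 kcal/mol reaction energy in electronic energy between the minima at the two ends of the path at ωB97M-V/def2-TZVP//B3LYP-D3(BJ)/def2-SVP in the gas phase.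

What remains is where along the change in bonding the saddle point sits. For what follows, by bond order is meant the Wiberg bond order in the IAO basis, by charge the IAO charge, at B3LYP-D3(BJ)/def2-SVP. At that point the structure shows C3-C1 with a bond order of 0.35 at the transition state and C1-N4 with a bond order of 0.75. Set against the product values, C3-C1 has covered 35% of the way to its product bond order, and C1-N4 has covered 36% of the way to its product bond order. The bonds that only change their order stand as C3-N7 with a bond order of 1.06, N7-N4 with a bond order of 1.09 and N4-O6 with a bond order of 1.48. As for the course of the path, along the path C3-C1 and C1-N4 change together, and the path runs in two stages through a single transition state, with no minimum between them. On average the two forming and breaking bonds stand at 35% of their change in bond order at the transition state. Regarding the position of the saddle point, the blind forecast that the transition state would be central does not hold: the transition state is early.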